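How far along its path does the saddle point of this step lie, and where does that place the step among the others of its class? At the reactant end of the path, before any bond has started to change, the step stands as `N#Cc1cccc(-c2ccccc2[C:7]2=[CH:8][C:10](=[O:5])[C:9](=[O:1])[O:3]2)c1>>N#Cc1cccc(-c2ccccc2[C:7]([CH:8]=[C:10]=[O:5])=[O:3])c1.[C-:9]#[O+:1]`. As drawn, from left to right, this step is a loss of carbon monoxide from a furan-2,3-dione to an alpha-oxoketene.

The reactant is a biaryl. One of its benzene rings carries a cyano group meta to the bond between the two benzene rings. The other benzene ring carries, on the carbon next to that bond, a five-membered ring of four carbons and one oxygen. Going round this ring, C7 is joined to C8 by a double bond, C8 to C10, C10 to C9, C9 to O3, and O3 back to C7. C7 bears the biaryl unit, and the second benzene ring stands on the neighbouring carbon of the ring attached to C7. C8 bears a hydrogen. C10 bears O5 as a ketone oxygen. C9 bears O1 by a double bond and O3 by a single bond, which makes it the carbonyl carbon of a cyclic ester. C9 and C10 are bonded to each other, so the two carbonyl groups are adjacent. The cyano group is bonded to none of these atoms.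

Two bonds break in this step: O3-C9 and C9-C10. They are the two ring bonds at C9, so the ring opens and C9 leaves with O1 as carbon monoxide. One molecule gives two, and no bond forms between atoms that were unbonded in the reactant. The remaining changes lie in the bonds that stay. O3-C7 rises to a double bond, and C7 becomes a ketone carbon that still bears the biaryl unit. C8-C7 drops to a single bond. C10-C8 rises to a double bond, and C10 ends bonded by double bonds to C8 and to O5, which gives the ketene unit of the open-chain product. C8 keeps its hydrogen and links the ketone carbon C7 to that ketene unit. C9-O1, drawn double in the reactant, is drawn triple in carbon monoxide.

Energies are electronic, at B3LYP-D3(BJ)/def2-SVP in the gas phase, counted from the minimum at the reactant end of the path; how far a bond has come means the share made of its change in Wiberg bond order between the path's two ends. The step has a barrier of 27.6 kcal/mol and a reaction energy of +17.6 kcal/mol. The saddle point has O3-C9 at 2.07 Å (bond order 0.25) and C9-C10 at 2.07 Å (bond order 0.37). There the two breaking bonds have come 67% of their way on the mean; in its class, 158 steps computed alike, the median is 69% and eight of ten lie between 65% and 74%: this step lies inside that span. Of these steps the half with a reaction energy of +18.8 kcal/mol or under has its saddle points at a median of 67%, the other half at 72%: in this class the bonds have come less far at the saddle points of the less uphill steps; this step is of the less uphill half. Three classes computed alike, in the order of their median reaction energies, each with that median and with the median of how far the bonds have come at its saddle points: a diimide reduction of an alkene, 222 steps: -71.4 kcal/mol, 21%; a transfer of two hydrogens from formic acid to a carbonyl group, drawn as one step, 66 steps: -17.7 kcal/mol, 42%; this step's class, 158 steps: +18.8 kcal/mol, 69%. In 78 of every 100 steps of this step's class the bond that stands in O3-C9's place is further along at the saddle point than the one in C9-C10's, in 0 the other way round; in 22 the two are level or no call can be made; in this step O3-C9 is the further along. Eight of ten or more of the steps of this step's class keep within 5 points of its median; allow for as much on a next step of the class; less far the less uphill that next step is.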